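Bonds to break in `COB(OC)[C@H]1C[C@@H:3]2[N:4]=[N:9][C@H:5]1[CH:7]=[N:8]2>>COB(OC)[C@H]1C[CH:3]=[N:8][CH:7]=[CH:5]1.[N:9]#[N:4]`: C5-N9 and N4-C3.

The step drawn here, read from left to right, is a retro-Diels-Alder loss of dinitrogen from the bicyclic adduct of an azine and an alkene.

The reactant is a bicycle with bridgeheads C3 and C5, linked by three two-atom bridges. One bridge is N4 and N9, joined by a double bond. One is C7 and N8, also joined by a double bond. The third is a methylene next to C3 and a ring carbon next to C5 that carries the dimethoxyboryl group and a hydrogen. C3 bears a hydrogen, N4, N8 and the methylene; C5 bears a hydrogen, N9, C7 and the boron-bearing carbon. Losing both bonds frees N9 and N4 as dinitrogen, with N9-N4 now a triple bond. What remains is a single six-membered ring holding N8, where C3-N8 rises to a double bond, N8-C7 drops to a single bond and C5-C7 rises to a double bond. C3 now bears a hydrogen, the methylene and N8; C5 bears a hydrogen, C7 and the boron-bearing carbon.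

On geometries from B3LYP-D3(BJ)/def2-SVP throughout: electronic energies in the gas phase, with barriers from the reactant at its lowest located minimum. +0.6 kcal/mol: by so much this step's barrier moves from B3LYP/def2-SVP, 7.7 kcal/mol, to B3LYP-D3(BJ)/def2-SVP, 8.3 kcal/mol. The 376 steps of its class computed alike show +0.3 kcal/mol in the median for that change, eight of ten between +0.1 kcal/mol and +0.6 kcal/mol: this step lies at the upper edge of that span. The class's median move is small, +0.3 kcal/mol, so it is the allowance that counts; the barrier at B3LYP-D3(BJ)/def2-SVP of a next step computed alike is estimated by its barrier at B3LYP/def2-SVP with the class's median added, give or take 0.3 kcal/mol: eight of ten or more of the counted steps lay inside. With nothing added this step's barrier at B3LYP/def2-SVP lies 0.6 kcal/mol from the one at B3LYP-D3(BJ)/def2-SVP; the class's median brings it to 8.0 kcal/mol, which is 0.3 kcal/mol off: within the allowance. This step is not among the 376 steps counted.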